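The cyclopentyl member is `C[N+:2](=[CH2:6])[C-:1](C#N)[C:8](C1CCCC1)=[O:7]>>C[N:2]1[CH2:6][O:7][C:8](C2CCCC2)=[C:1]1C#N`, and the hydrogen member is `C[N+:2](=[CH2:6])[C-:1](C#N)[CH:8]=[O:7]>>C[N:2]1[CH2:6][O:7][CH:8]=[C:1]1C#N`.

Taken from left to right as drawn, each of the two reactions is a ring closure of an acyl azomethine ylide to a 4-oxazoline.

Both reactions share one framework of reacting atoms: methylene carbon C6 is bonded to N2, N2 to C1, C1 to C8, and C8 to O7, with a methyl group on N2 and a cyano group on C1. The left-hand side of each reaction is an open chain: N2 bears a positive formal charge and a double bond to C6, C1 bears a negative formal charge, and C8 is a carbonyl carbon with a double bond to O7. The right-hand side is a neutral five-membered ring of N2, C6, O7, C8 and C1. It has one new bond, C6-O7, which closes the ring. No bonded pair of atoms is separated: N2-C6 drops to a single bond, C8-O7 drops to a single bond, and C1-C8 rises to a double bond. Both formal charges are gone. The one group that differs stands on C8: a cyclopentyl ring, bonded through one of its carbons, in the cyclopentyl member and a hydrogen atom in the hydrogen member. On each side, this group sits directly on an atom whose bonds change, next to C1 and O7; on the right-hand side it is a substituent on the new ring.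

Which member has the lower, that is the more negative, reaction energy is said only for differences above 1.0 kcal/mol; what is compared throughout is the electronic reaction energy in the gas phase; the same structures, those optimised at B3LYP-D3(BJ)/def2-SVP, are used at both levels; one definition serves both members: right-hand side less left-hand side, taken between the reactant and the product, each at its lowest located minimum.

At B3LYP/def2-SVP, -3.9 kcal/mol is computed as the reaction energy of the cyclopentyl member, -0.8 kcal/mol as that of the hydrogen member; the difference comes to 3.1 kcal/mol, and the lower value belongs to the cyclopentyl member.

The cyclopentyl member has a reaction energy of -2.3 kcal/mol at B3LYP-D3(BJ)/def2-SVP, the hydrogen member one of -0.3 kcal/mol; the cyclopentyl member's reaction energy is the lower of the two, by 2.0 kcal/mol.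

On paper, the hydrogen member's reaction forwards and the cyclopentyl member's backwards add up to an exchange, whose energy is the hydrogen member's reaction energy less the cyclopentyl member's.

Putting B3LYP-D3(BJ)/def2-SVP in place of B3LYP/def2-SVP shifts the cyclopentyl member's reaction energy by +1.6 kcal/mol and the hydrogen member's by +0.5 kcal/mol; the difference was +3.1 kcal/mol and becomes +2.0 kcal/mol: a change of 1.1 kcal/mol.

For 30 counted pairs from 33 reactions of the class, a reaction energy shifts by 0.5 kcal/mol in the median, a difference by 0.5 kcal/mol (sizes only); eight in ten differences change by 0.8 kcal/mol at most; a lower member can be named at B3LYP/def2-SVP in 22 pairs: at B3LYP-D3(BJ)/def2-SVP the same member is lower in 22, the other in none, and the call is too close in none; the pairs counted for the class include this pair.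

Given a further pair from this class, no correction is applied: the difference at B3LYP/def2-SVP is taken over at B3LYP-D3(BJ)/def2-SVP, and eight times out of ten that misses by 0.8 kcal/mol or less; the ranking is kept in 22 of 22 ranked pairs; in this class one reaction energy alone shifts no more than a difference changes: 0.5 kcal/mol against 0.5 kcal/mol in the median; whether either level is right in itself, these counts do not say.

Held against that rule, this pair's difference changes by 1.1 kcal/mol, outside the rule's 0.8 kcal/mol; and the cyclopentyl member keeps the lower reaction energy from B3LYP/def2-SVP to B3LYP-D3(BJ)/def2-SVP.

How often such an estimate holds was counted on some computed cases of the class; for further cases it may hold less often.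

On the same geometries the more reliable ωB97M-V/def2-TZVP gives reaction energies of -7.9 kcal/mol for the cyclopentyl member and -7.3 kcal/mol for the hydrogen member. By those values the two reaction energies are too close to rank.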